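In `CC(=O)c1ccc([C:1]#[C:9][CH2:4][O:5][C:7](C)=[CH2:2])cc1>>CC(=O)c1ccc([C:1]([CH2:2][C:7](C)=[O:5])=[C:9]=[CH2:4])cc1` one bond has to be made, C2-C1, and one has to be broken, O5-C4. As drawn, from left to right, this step is a propargyl Claisen-type [3,3]-sigmatropic rearrangement to an allene. In the reactant C2 is the terminal methylene carbon of the double bond to C7, and C7 also bears a methyl group and O5. O5 links C7 to the methylene carbon C4. C4 is bonded to C9 of the triple bond C9-C1, and C1 carries the benzene ring, which has an acetyl group para to it. In the product C1 holds C2, C9 and the ring. C7-O5 rises to a double bond, the carbonyl group of a new ketone, and C2-C7 drops to a single bond. C4-C9 rises to a double bond. C9-C1, a triple bond in the reactant, is a double bond in the product, and C1, C9 and C4 form the allene.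

At the saddle point the reacting atoms C1, C9, C4, O5, C7 and C2 form a ring of six atoms. That saddle point and the minima on both sides were optimised at B3LYP-D3(BJ)/def2-SVP in the gas phase, and every other level is a single point on those geometries. How high is the barrier at the level of the geometries? How far does the number differ from level to level?

Here the level is B3LYP-D3(BJ)/def2-SVP in the gas phase, energies are told in electronic energy and a barrier is measured from the reactant at its lowest located minimum, save where something else is named. The calculation gives a barrier of 28.4 kcal/mol at B3LYP-D3(BJ)/def2-SVP in the gas phase, in electronic energy, above the reactant at its lowest located minimum. The single point with the dispersion term removed comes to a barrier of 33.1 kcal/mol at B3LYP/def2-SVP//B3LYP-D3(BJ)/def2-SVP in the gas phase, in electronic energy, above the reactant at its lowest located minimum. A change of basis set gives a barrier of 25.7 kcal/mol at B3LYP-D3(BJ)/6-31G(d)//B3LYP-D3(BJ)/def2-SVP in the gas phase, in electronic energy, above the reactant at its lowest located minimum. A second functional, with a third basis set, gives a barrier of 33.1 kcal/mol at M06-2X/6-311+G(d,p)//B3LYP-D3(BJ)/def2-SVP in the gas phase, in electronic energy, above the reactant at its lowest located minimum.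

Now the energy of the whole step, from minimum to minimum. The geometries' own level assigns it a -24.8 kcal/mol reaction energy at B3LYP-D3(BJ)/def2-SVP in the gas phase, in electronic energy, between the reactant and the product, each at its lowest located minimum. Removal of the dispersion term leaves a -20.1 kcal/mol reaction energy at B3LYP/def2-SVP//B3LYP-D3(BJ)/def2-SVP in the gas phase, in electronic energy, between the reactant and the product, each at its lowest located minimum. The change of basis set gives a -26.2 kcal/mol reaction energy at B3LYP-D3(BJ)/6-31G(d)//B3LYP-D3(BJ)/def2-SVP in the gas phase, in electronic energy, between the reactant and the product, each at its lowest located minimum. The second functional gives a -22.4 kcal/mol reaction energy at M06-2X/6-311+G(d,p)//B3LYP-D3(BJ)/def2-SVP in the gas phase, in electronic energy, between the reactant and the product, each at its lowest located minimum.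

What separates each barrier from the one at the level of the geometries? For the dispersion term, at B3LYP-D3(BJ)/def2-SVP, in electronic energy, the D3(BJ) dispersion term lowers the barrier, counted from the reactant at its lowest located minimum, by 4.7 kcal/mol. Turning to the basis set, from B3LYP-D3(BJ)/def2-SVP to B3LYP-D3(BJ)/6-31G(d)//B3LYP-D3(BJ)/def2-SVP the barrier, counted from the reactant at its lowest located minimum, falls by 2.7 kcal/mol; both barriers are in electronic energy in the gas phase. For the second functional, from B3LYP-D3(BJ)/def2-SVP to M06-2X/6-311+G(d,p)//B3LYP-D3(BJ)/def2-SVP the barrier, counted from the reactant at its lowest located minimum, rises by 4.7 kcal/mol; both barriers are in electronic energy in the gas phase.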